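Let us start with what the drawing shows. In `C/[N+:1]([O-:4])=[CH:3]/c1ccc(Cl)cc1` the carbon C3 carries the chlorophenyl ring, N1 carries a methyl group and the formal positive charge, and O4 carries the negative charge. In `C/[CH:9]=[CH:5]/[N+](=O)[O-]` the carbon C5 bears the nitro group and C9 bears a methyl group. C3-C9 forms and O4-C5 forms, so a ring of five atoms closes, and we get `C[N:1]1[O:4][C@H:5]([N+](=O)[O-])[C@@H:9](C)[C@@H:3]1c1ccc(Cl)cc1` through an exo transition state.

What would one expect from the structures alone? The forecaster reasoned that the nitro group strongly activates the alkene. It thought that the chlorine on the aryl ring should push the barrier up a little. The forecaster expected a strongly exothermic step, since it pictured two pi bonds traded for two sigma bonds. It thought that lost conjugation and the new ring should take some of that back.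

Now we need an energy, and a convention: energies are given in electronic energy at M06-2X/def2-TZVP//B3LYP-D3(BJ)/def2-SVP in the gas phase, unless something else is named, and a barrier is counted from the separated molecules. At this level the saddle point gives a 17.9 kcal/mol barrier. On the height, the forecast of 13.0 kcal/mol for the barrier came out 4.9 kcal/mol too low. For the two sides this level gives a reaction energy of -31.0 kcal/mol between the separate, relaxed molecules of the two sides at M06-2X/def2-TZVP. On that quantity, the forecast of -27.0 kcal/mol for the reaction energy came out 4.0 kcal/mol too high.

Next we change the kind of energy. Zero-point energy is the vibrational energy that every molecule keeps even at absolute zero. At this level, going from electronic energy to electronic energy with zero-point energy raises the barrier by 1.2 kcal/mol. Enthalpy adds the thermal energy of translation, rotation and vibration. Here going from electronic energy to enthalpy moves the barrier by 0.6 kcal/mol, which counts as about the same. Free energy brings in the entropy term, with every vibration treated as a harmonic oscillator. For this step, going from electronic energy to free energy (harmonic, 1 atm) raises the barrier by 14.9 kcal/mol. In the treatment of low modes after Grimme, the entropy of each vibration is a blend of a harmonic oscillator's and a free rotor's, and the softer the vibration, the more of the rotor goes into it. With it the calculation gives a 33.5 kcal/mol barrier in free energy (low modes after Grimme, 1 atm) above the separated molecules at M06-2X/def2-TZVP//B3LYP-D3(BJ)/def2-SVP in the gas phase. The standard state is the concentration at which each species is counted. With that changed, we have a 31.7 kcal/mol barrier in free energy (low modes after Grimme, 1 M) above the separated molecules at M06-2X/def2-TZVP//B3LYP-D3(BJ)/def2-SVP in the gas phase.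

The second choice is from where we count. For the same saddle point the calculation gives a 25.1 kcal/mol barrier in electronic energy above the complex of the two partners at M06-2X/def2-TZVP//B3LYP-D3(BJ)/def2-SVP in the gas phase. At the level of the geometry, counted from the complex of the two partners the barrier in electronic energy at B3LYP-D3(BJ)/def2-SVP is 10.3 kcal/mol higher than counted from the separated molecules. Keep basis-set superposition in mind: with a double-zeta basis, partners that sit close use each other's basis functions, so the complex and the saddle point both come out a few kcal/mol too low relative to the separated molecules.

The third choice is the level, on one geometry: the same saddle point gives a barrier in electronic energy above the separated molecules of 11.0 kcal/mol at B3LYP-D3(BJ)/def2-SVP, 17.5 kcal/mol at B3LYP-D3(BJ)/def2-TZVP, 9.4 kcal/mol at PBE0-D3(BJ)/def2-SVP and 17.9 kcal/mol at M06-2X/def2-TZVP. Last comes the medium, where going from the gas phase to a conductor-like polarizable continuum model of toluene at B3LYP-D3(BJ)/def2-SVP moves the barrier by 0.9 kcal/mol, which counts as about the same, and going from the gas phase to a conductor-like polarizable continuum model of acetonitrile at B3LYP-D3(BJ)/def2-SVP raises the barrier by 1.3 kcal/mol.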